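Groups on the reacting atoms, straight from the drawing. In `COC(=O)[N-:3]/[N+:9](C)=[N:1]/C` a chain of three nitrogens runs N3, N9, N1: N3 carries the methoxycarbonyl group and a formal negative charge, N9 carries a methyl group and a formal positive charge, and N1 carries a methyl group of its own. In `c1coc([C:4]#[CH:6])c1` the alkyne carbon C4 carries a furan ring, joined through the ring carbon next to the furan oxygen, and C6 at the other end of the triple bond carries one hydrogen. The step as drawn: `COC(=O)[N-:3]/[N+:9](C)=[N:1]/C.c1coc([C:4]#[CH:6])c1>>COC(=O)[N:3]1[N:9](C)[N:1](C)[CH:6]=[C:4]1c1ccco1`. As drawn, from left to right, this step is a 1,3-dipolar cycloaddition of an azimine to an alkyne.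

The two end atoms of the nitrogen chain are the ones that meet the alkyne. The labels give the pairing: N1, with its methyl group, meets C6, the carbon with the hydrogen; N3, with its ester group, meets C4, the carbon with the furan ring. Two bonds form, N1-C6 and N3-C4. N1-N9 is double as drawn and drops to a single bond. C6-C4 is triple as drawn and is a double bond in the product. No bond breaks outright, and the furan ring takes no part in the bond changes as drawn. The product `COC(=O)[N:3]1[C:4](c2ccco2)=[CH:6][N:1](C)[N:9]1C` has one new ring of five atoms, three nitrogens and two carbons, and the two formal charges are gone. In it N3 bears the ester group, N9 and N1 a methyl group each, C4 the furan ring and C6 its hydrogen.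

Both barriers are electronic energies in the gas phase, counted from the separated molecules, on geometries from B3LYP-D3(BJ)/def2-SVP. Between B3LYP-D3(BJ)/def2-SVP and ωB97M-V/def2-TZVP this step's barrier moves by +7.9 kcal/mol: from 5.1 kcal/mol to 13.0 kcal/mol. The class's own record, 255 steps computed alike: a median move of +6.0 kcal/mol, eight of ten from +3.8 kcal/mol to +7.3 kcal/mol: this step lies over the upper end of that span. In eight of ten or more of these steps the class's median, added to the barrier at B3LYP-D3(BJ)/def2-SVP, gave the barrier at ωB97M-V/def2-TZVP to within 2.2 kcal/mol: on a next step of the class computed alike allow for that much. This step's own sum, 11.1 kcal/mol, misses its barrier at ωB97M-V/def2-TZVP by 1.9 kcal/mol: within the allowance.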